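`N[C:5](=O)[C:8](N)=O.C/[CH:2]=[CH:1]/N`

I have to make C1-C8 and C2-C5 and break C8-C5, all of it in `N[C:5](=O)[C:8](N)=O.C/[CH:2]=[CH:1]/N>>C[CH:2]([C:5](N)=O)[CH:1](N)[C:8](N)=O`. That is two bonds to form and one to break. C1-C2 drops to a single bond. I take stock of the atoms, one species at a time. In `N[C:5](=O)[C:8](N)=O` the carbons C5 and C8 are bonded directly to each other. Each of them carries a doubly bonded oxygen and an amino group. In `C/[CH:2]=[CH:1]/N` C1 and C2 share the double bond. C1 carries an amino group. C2 carries a methyl group. Now the other side of the arrow, `C[CH:2]([C:5](N)=O)[CH:1](N)[C:8](N)=O`. It is an open chain. C2 holds its methyl group and is now bonded to C5. C1 holds its amino group and is now bonded to C8. C5 and C8 stand apart, each with its oxygen and its amino group. I list the reacting atoms: C1, C2, C5, C8. At the transition state they form a ring of four atoms. C1-C2 and C8-C5 are the bonds already there. C1-C8 and C2-C5 are the new ones.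

That gives me three bonds to watch. I follow each one by its length and its bond order, and the bond orders are of Wiberg's kind, in the IAO basis. I write down my questions now. Where along the path does the transition state lie? How high is it? Do the bonds change together or one after the other? Of the two new bonds, which moves first? And how does C2-C5 stand against the bond that breaks? What follows is electronic energy at B3LYP-D3(BJ)/def2-SVP in the gas phase wherever nothing else is named, with each barrier counted from the complex of the two partners.

I start walking at the reactant end. For the three bonds on my list, at 1% of the stretch of the path in which the bonds change the electronic energy at B3LYP-D3(BJ)/def2-SVP in the gas phase is 21.7 kcal/mol above the complex of the two partners, with C1-C8 at 2.77 Å (bond order 0.01), C2-C5 at 2.28 Å (0.16), C8-C5 at 1.55 Å (0.88). I note where each pair of atoms stands and walk on.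

Next I look for the top of the climb. The transition state comes at 54% of the stretch of the path in which the bonds change, and judged by how far the bond changes have come, the transition state is central. That settles the first question. Now the same three bonds at the saddle point: at 54% of the stretch of the path in which the bonds change the electronic energy at B3LYP-D3(BJ)/def2-SVP in the gas phase is 56.8 kcal/mol above the complex of the two partners, with C1-C8 at 2.45 Å (bond order 0.13), C2-C5 at 1.56 Å (0.88), C8-C5 at 2.05 Å (0.44). The climb comes out as a barrier in electronic energy above the complex of the two partners at B3LYP-D3(BJ)/def2-SVP in the gas phase that comes to 56.8 kcal/mol. Beside it I set a barrier in electronic energy above the complex of the two partners at ωB97M-V/def2-TZVP//B3LYP-D3(BJ)/def2-SVP in the gas phase that comes to 58.9 kcal/mol.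

Now the sequence. I take the manner of the change, then the pairs of bonds. Along the path the bonds change in one stage. I compare the two new bonds next. Along the path C1-C8 lags behind C2-C5. Then I set the new bond C2-C5 against the bond that breaks. Along the path C2-C5 changes before C8-C5. I write both down and go on.

One more look at the molecule, beyond the saddle point, with the same three bonds in view. For these bonds, at 76% of the stretch of the path in which the bonds change the electronic energy at B3LYP-D3(BJ)/def2-SVP in the gas phase is 42.8 kcal/mol above the complex of the two partners, with C1-C8 at 2.16 Å (bond order 0.51), C2-C5 at 1.52 Å (0.94), C8-C5 at 2.39 Å (0.10). The point at 76% of that stretch is not the path's end: its energy stands 56.5 kcal/mol above the minimum at the product end of the path. The step as a whole carries a reaction energy of -13.7 kcal/mol in electronic energy between the minima at the two ends of the path at B3LYP-D3(BJ)/def2-SVP in the gas phase.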